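Six atoms make up the ring at the saddle point of the step `CC(=O)O/[CH:3]=[CH:8]/[CH:5]=[CH2:7].C[C:2]#[C:9]C#N>>CC(=O)O[C@H:3]1[CH:8]=[CH:5][CH2:7][C:2](C)=[C:9]1C#N`: C3, C8, C5 and C7 from the chain of `[CH2:7]=[CH:5]/[CH:8]=[CH:3]/OC(C)=O`, and C2 and C9 from `C[C:2]#[C:9]C#N`. The step drawn here, read from left to right, is a Diels-Alder reaction with an alkyne as the dienophile. In the drawing, C7 is the methylene end of the four-carbon chain, and C3 is its other end, the carbon that carries the oxygen of the ester group. C2 carries a methyl group and C9 a cyano group. Two bonds form: C7-C2 and C3-C9. C5-C8, drawn single in the reactant, rises to a double bond. C7-C5 and C8-C3 each drop to a single bond. C2-C9, drawn triple in the reactant, is drawn double in the product. The drawn product `CC(=O)O[C@H:3]1[CH:8]=[CH:5][CH2:7][C:2](C)=[C:9]1C#N` is a six-membered ring in which the ester oxygen stays on C3, next to C9 with its cyano group.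

The saddle point and the minima on both sides were optimised at B3LYP-D3(BJ)/def2-SVP in the gas phase; every other level named below is a single point on those geometries. How high is the barrier at the level of the geometries, and what energy separates the two sides? What number does each of the other levels give, and how far does it differ? Unless something else is named, an energy here is an electronic energy at B3LYP-D3(BJ)/def2-SVP in the gas phase and a barrier is counted from the separated molecules. The step has a barrier of 12.0 kcal/mol at B3LYP-D3(BJ)/def2-SVP in the gas phase, in electronic energy, above the separated molecules. The reaction as a whole comes with a reaction energy of -60.7 kcal/mol at B3LYP-D3(BJ)/def2-SVP in the gas phase, in electronic energy, between the separate, relaxed molecules of the two sides.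

The next level, B3LYP/def2-SVP, leaves out the dispersion term. What does the step look like there? It has a barrier of 22.5 kcal/mol at B3LYP/def2-SVP//B3LYP-D3(BJ)/def2-SVP in the gas phase, in electronic energy, above the separated molecules. The reaction as a whole comes with a reaction energy of -51.4 kcal/mol at B3LYP/def2-SVP//B3LYP-D3(BJ)/def2-SVP in the gas phase, in electronic energy, between the separate, relaxed molecules of the two sides. At B3LYP-D3(BJ)/def2-SVP, in electronic energy, the D3(BJ) dispersion term lowers the barrier, counted from the separated molecules, by 10.5 kcal/mol.

What does the last level give for the same saddle point? The step has a barrier of 18.5 kcal/mol at M06-2X/def2-TZVP//B3LYP-D3(BJ)/def2-SVP in the gas phase, in electronic energy, above the separated molecules. The reaction as a whole comes with a reaction energy of -58.8 kcal/mol at M06-2X/def2-TZVP//B3LYP-D3(BJ)/def2-SVP in the gas phase, in electronic energy, between the separate, relaxed molecules of the two sides. Set against B3LYP-D3(BJ)/def2-SVP, M06-2X/def2-TZVP//B3LYP-D3(BJ)/def2-SVP raises the barrier, counted from the separated molecules, by 6.5 kcal/mol; both barriers are in electronic energy in the gas phase.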